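How long are the two forming bonds at the transition state of the step `[CH:4]#[N+:3][NH-:8].CCO[C:2]1=[CH:9]CCCC1>>CCO[C@:2]12CCCC[C@H:9]1[NH:8][N:3]=[CH:4]2`, where on the path does that transition state stand, and how high is the barrier?

At the sight of the structures the forecaster reasoned that the ethoxy group on C2 should polarize the C2-C9 double bond. As drawn, from left to right, this step is a 1,3-dipolar cycloaddition of a nitrile imine to an alkene. Partner A is `[CH:4]#[N+:3][NH-:8]`, which bears N3, C4 and N8, and partner B is `CCO[C:2]1=[CH:9]CCCC1`, which bears C2 and C9.

The structures as drawn come first. In partner A the central atom N3 bears the formal positive charge and is joined by a triple bond to C4, which carries one hydrogen. N8, at the other end, bears the formal negative charge and one hydrogen. In partner B the double bond lies in a six-membered ring, with the ethoxy group on C2 and one hydrogen on C9. Two bonds form, C4-C2 and N8-C9, and they close a five-membered ring that shares C2 and C9 with the six-membered ring. C2-C9 drops to a single bond. In the product C4 and N3 are joined by a double bond, while N3 and N8 are joined by a single bond, and the hydrogen stays on N8.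

The forecaster judged C9 to be the electron-rich end of the double bond. It reasoned that C2 should be the carbon able to carry positive charge. It argued that the ethoxy oxygen should stabilize such charge at a lagging C2 through a lone pair, whereas C9 would have to hold unstabilized negative character if C4-C2 led. The forecaster therefore expected N8-C9 to be considerably more advanced than C4-C2 at the transition state. It also thought that the C4-C2 distance should stay long at the substituted C2, while N8 should come close to C9, the carbon with the hydrogen. With one bond still long and the ring unclosed, the transition state should sit early.

For the barrier, the forecaster reasoned that bringing two molecules together should put an entropic penalty on top of the electronic barrier. It thought the dipole reactive, but it judged the trisubstituted double bond and the orbital pairing of this orientation to be a handicap. From these considerations the forecaster concluded on a figure for the free-energy barrier.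

Now the calculation. The path has a single stage, and its saddle point has a single imaginary frequency of 435i cm-1. The optimised structure has C4-C2 measuring 2.17 Å at the transition state. The forecast of 2.45 Å for C4-C2 turned out 0.28 Å too long. At the other end of the dipole the calculation places N8-C9 measuring 2.44 Å. The forecast of 2.15 Å for N8-C9 turned out 0.29 Å too short. For comparison, the closed ring has C4-C2 measuring 1.52 Å at the product end of the path and N8-C9 measuring 1.47 Å.

The next question is the position of the saddle point on the path. Bond orders are Wiberg bond orders in the IAO basis and charges are IAO charges, at B3LYP-D3(BJ)/def2-SVP. The two forming bonds appear there as C4-C2 with a bond order of 0.32 at the transition state and N8-C9 with a bond order of 0.24. Within the partners the same structure shows C4-N3 with a bond order of 2.05, C2-C9 with a bond order of 1.49 and N3-N8 with a bond order of 1.44. C4-C2 has covered 33% of the way to its product bond order, and N8-C9 has covered 25% of the way to its product bond order. The forecast that N8-C9 would be the more advanced bond does not hold: C4-C2 leads. On average the two forming bonds stand at 29% of their change in bond order. The blind forecast that the transition state would be early holds: the saddle point is early.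

The energies remain. Here unless something else is named, an energy here is a free energy (low modes after Grimme, 1 M) at ωB97M-V/def2-TZVP on geometries from B3LYP-D3(BJ)/def2-SVP in the gas phase and a barrier is counted from the separated molecules. The step as a whole has a -45.5 kcal/mol reaction energy in free energy (low modes after Grimme, 1 M) between the separate, relaxed molecules of the two sides at ωB97M-V/def2-TZVP//B3LYP-D3(BJ)/def2-SVP in the gas phase. For the electronic climb, the 17.6 kcal/mol of electronic energy to distort partner A, the 10.0 kcal/mol of electronic energy to distort partner B and the electronic interaction energy of -16.6 kcal/mol between them add up to the barrier of 11.0 kcal/mol in electronic energy above the separated molecules at B3LYP-D3(BJ)/def2-SVP in the gas phase. The height that the question asks for is a 27.1 kcal/mol barrier in free energy (low modes after Grimme, 1 M) above the separated molecules at ωB97M-V/def2-TZVP//B3LYP-D3(BJ)/def2-SVP in the gas phase. The blind forecast of 22.0 kcal/mol for the barrier in free energy (low modes after Grimme, 1 M) above the separated molecules at ωB97M-V/def2-TZVP//B3LYP-D3(BJ)/def2-SVP in the gas phase turned out 5.1 kcal/mol too low.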